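On the left of `[BH3-:1][NH3+:7].FC(F)(F)/[N:4]=[CH:3]/c1ccccc1>>[BH2:1][NH2:7].FC(F)(F)[NH:4][CH2:3]c1ccccc1`, the imine carbon C3 carries a phenyl ring and one hydrogen, and the imine nitrogen N4 carries a trifluoromethyl group. The partner of the imine is ammonia borane, in which B1 and N7 are joined by a single bond and each holds three hydrogens; among them, H1 stands on B1 and H7 stands on N7. The structure as drawn puts a negative formal charge on B1 and a positive formal charge on N7. Ammonia borane has no other heavy atoms, so each of its hydrogens stands directly on a charged centre. On the right, B1 and N7 hold two hydrogens each and are drawn neutral; this product is aminoborane. The imine has taken up the two missing hydrogens: the former H1 stands on C3, now a methylene carbon between the phenyl ring and N4, and the former H7 stands on N4, now an amine nitrogen. Reading across the arrow, the hydrogen from boron ends on carbon and the hydrogen from nitrogen ends on nitrogen. Two bonds therefore break, H7-N7 and B1-H1, and two form, H7-N4 and H1-C3, all in the same step. The reaction as drawn has no intermediate, and one saddle point separates the complex of the two partners from the products. How high does that saddle point lie? No structure was relaxed in a solvent: each number there rests on single points at the gas-phase geometries and is set against the gas phase; energies are electronic, at B3LYP-D3(BJ)/def2-SVP, the barrier counted from the complex of the two partners; 0.5 kcal/mol or less counts as about the same. For this transfer of H7 and H1, the calculation gives a barrier of 12.5 kcal/mol in the gas phase. Acetonitrile raises the barrier by 2.9 kcal/mol in the conductor-like model and raises it by 4.0 kcal/mol in SMD. Toluene raises the barrier by 1.6 kcal/mol in the conductor-like model and raises it by 1.7 kcal/mol in SMD. Of the two solvents in the conductor-like model, acetonitrile gives the higher barrier, by 1.3 kcal/mol. The phenyl ring and the trifluoromethyl group stand on C3 and N4 on both sides of the arrow. Charges are IAO charges. The named atoms are boron B1 and nitrogen N7 of ammonia borane, their hydrogens H1 and H7, and carbon C3 and nitrogen N4 of the imine; at these atoms H7-N7 and B1-H1 break, H7-N4 and H1-C3 form, and C3-N4 drops to a single bond. Signs aside, the named atoms bear 0.11 e less charge at the transition state than at the reactant end of the path. In every 100 steps computed alike whose named atoms bear over 0.10 e less charge, signs aside, at the transition state, acetonitrile in the conductor-like model lowers the barrier in 31, raises it in 33 and leaves it about the same in 36: this step belongs to the 33 with the higher barrier; in SMD acetonitrile raises this step's barrier.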